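Here is the reaction, and I want you to start with the groups on its reacting atoms: `CC(C)(C)OC(=O)[CH:4]=[N+:1]=[N-:9].CS[CH:7]=[CH2:8]>>CS[C@@H:7]1[N:9]=[N:1][C@@H:4](C(=O)OC(C)(C)C)[CH2:8]1`. What stands on C4? One hydrogen and the tert-butyl ester group, whose carbonyl carbon is bonded straight to C4. Next to C4 comes the diazo unit, with N1 in the middle carrying the formal plus charge and N9 at the end carrying the formal minus charge. Now turn to the other partner. C7 bears one hydrogen and a methylthio group, joined through sulfur, which carries the methyl group. C8 is the methylene end of the double bond. So you have a chain of three atoms, C4, N1 and N9, and a unit of two atoms, C7 and C8.

Which atom meets which? You can read that off the product. C4 is bonded to C8 there, and N9 is bonded to C7. The carbon with the ester group has taken the methylene end, and the terminal nitrogen has taken the carbon with sulfur on it. Walk round the product and you meet C7, N9, N1, C4, C8 and then C7 again: a ring of five atoms. It holds a nitrogen-nitrogen double bond, the ester group on C4, the methylthio group on C7, and C8 as the methylene between those two carbons. As drawn, the formal charges on N1 and N9 are gone.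

What has to happen to get there? Two bonds form, C4-C8 and N9-C7, in the same step. C4-N1 and C8-C7 each drop to a single bond. N1-N9 is drawn double on both sides. At the saddle point the reacting atoms form a ring of five atoms, and the ester's carbonyl group is turned s-trans to the reacting C4-N1 double bond.

Energies are electronic, at B3LYP-D3(BJ)/def2-SVP; the barrier is counted from the complex of the two partners; each number in a solvent rests on single points at the gas-phase geometries and is set against the gas phase; 0.5 kcal/mol or less counts as about the same. The calculation finds a barrier of 21.6 kcal/mol in the gas phase. Acetonitrile leaves the barrier unchanged to the tenth of a kcal/mol in the conductor-like model and lowers it by 0.7 kcal/mol in SMD: the first counts as about the same as in the gas phase. Toluene leaves the barrier unchanged to the tenth of a kcal/mol in the conductor-like model and lowers it by 0.7 kcal/mol in SMD: the first counts as about the same as in the gas phase. Acetonitrile and toluene leave the barrier about where the other does, 0.0 kcal/mol apart, both in the conductor-like model. The charges are IAO charges. The labelled atoms are C4, N1 and N9 of the diazo unit and C7 and C8 of the vinyl group, and at them C4-C8 and N9-C7 form, C4-N1 and C8-C7 drop to a single bond, and N1-N9 stands drawn double on both sides. The labelled atoms bear 0.26 e less charge, whatever its sign, at the transition state than at the reactant end of the path. In every 100 steps computed alike whose labelled atoms bear over 0.10 e less charge, signs aside, at the transition state, acetonitrile in the conductor-like model lowers the barrier in 31, raises it in 33 and leaves it about the same in 36: this step belongs to the 36 with about the same barrier; in SMD acetonitrile lowers this step's barrier.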